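Let me start with the ring and what hangs on it. I take the methoxycarbonyloxy member as my drawing: `COC(=O)O[C:8]1=[CH:4][C@H:7](c2ccccc2)[S:1](=O)(=O)[CH2:3]1`. Each reactant in this series is a five-membered ring with one sulfur in it, and that sulfur carries two oxygens.

Now the labels. S1 is bonded to C3 and to C7. C3 is a plain methylene. C7 bears the phenyl ring and one hydrogen. The two bonds to S1 therefore end on different carbons as drawn. C8 is bonded to C3 and carries the group that varies. C4 stands between C8 and C7, holds one hydrogen, and is joined to C8 by the double bond of the ring.

What has to happen? The whole change, with labels, is `COC(=O)O[C:8]1=[CH:4][C@H:7](c2ccccc2)[S:1](=O)(=O)[CH2:3]1>>COC(=O)O[C:8](/[CH:4]=[CH:7]/c1ccccc1)=[CH2:3].O=[S:1]=O`. Sulfur leaves as `O=[S:1]=O`, and an open chain remains, here `[CH2:3]=[C:8](/[CH:4]=[CH:7]/c1ccccc1)OC(=O)OC`. I write the list of bonds. C7-S1 breaks. C3-S1 breaks. C7-C4 rises to a double bond. C8-C3 rises to a double bond. C4-C8 drops to a single bond. I commit to that list for all four members. In the open chain, C3 is the methylene end, C7 still holds the phenyl ring, and C8 still holds the varied group.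

Next, the differences. I write down the other three reactants: `CC(=O)[C:8]1=[CH:4][C@H:7](c2ccccc2)[S:1](=O)(=O)[CH2:3]1` for acetyl, `C[C:8]1=[CH:4][C@H:7](c2ccccc2)[S:1](=O)(=O)[CH2:3]1` for methyl, `COC[C:8]1=[CH:4][C@H:7](c2ccccc2)[S:1](=O)(=O)[CH2:3]1` for methoxymethyl. The ring, the phenyl ring and the sulfur stay the same in each. Only the group on C8 changes. That group is two bonds from S1 by way of C3, and two bonds from C7 by way of C4. It stands on a carbon that carries neither breaking bond.

I sort the groups by the atom that joins them to C8. Methyl and methoxymethyl join through a carbon with single bonds only, and in methoxymethyl that carbon also bears an oxygen. Acetyl joins through a carbonyl carbon. Methoxycarbonyloxy joins through an oxygen, and that oxygen is bonded to a carbonyl carbon. That makes three kinds of attachment as drawn. It also makes two pairs: acetyl and methoxycarbonyloxy hold a carbonyl, methyl and methoxymethyl hold none.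

Three things are open. How high is the barrier for each member? Does the energy of the overall change differ from member to member? And what does the saddle point look like in each?

I need a footing for the energies. For all that comes, barriers are counted from the reactant at its lowest located minimum; unless something else is named they are given in electronic energy, in the gas phase, at ωB97M-V/def2-TZVP//B3LYP-D3(BJ)/def2-SVP.

I set the two carbonyl members side by side. In the calculation, the barrier in electronic energy above the reactant at its lowest located minimum at ωB97M-V/def2-TZVP//B3LYP-D3(BJ)/def2-SVP in the gas phase for the acetyl member, 28.0 kcal/mol, is lower than that for the methoxycarbonyloxy member, 29.2 kcal/mol.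

Now the other pair. Computed for these two, the barrier in electronic energy above the reactant at its lowest located minimum at ωB97M-V/def2-TZVP//B3LYP-D3(BJ)/def2-SVP in the gas phase for the methyl member, 29.9 kcal/mol, and that for the methoxymethyl member, 29.0 kcal/mol, are about the same.

I step back to all four. Over the series, the calculation finds a range of 1.9 kcal/mol between the lowest and the highest value of the barrier in electronic energy above the reactant at its lowest located minimum at ωB97M-V/def2-TZVP//B3LYP-D3(BJ)/def2-SVP in the gas phase in the series. The same four members also show a range of 2.0 kcal/mol between the lowest and the highest value of the barrier in electronic energy above the reactant at its lowest located minimum at B3LYP-D3(BJ)/def2-SVP in the gas phase in the series.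

Now one other quantity: the energy of the separate products against the ring. What does each member pay to end up as an open chain and a free sulfur dioxide? From the calculation, in rising order of the reaction energy in electronic energy between the separate, relaxed molecules of the two sides at ωB97M-V/def2-TZVP//B3LYP-D3(BJ)/def2-SVP in the gas phase: the methoxycarbonyloxy member, 14.0 kcal/mol; the methyl member, 15.5 kcal/mol, and the methoxymethyl member, 16.2 kcal/mol, and the acetyl member, 16.3 kcal/mol, about the same.

On to the saddle point itself. Here I need a convention: bond orders are Wiberg bond orders in the IAO basis, at B3LYP-D3(BJ)/def2-SVP. Where on the path does the structure stand? The transition state is central in all four members.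

Now the two sulfur bonds, member by member. I begin with the member I drew. On average the two breaking bonds stand at 52% of their change in bond order at the transition state of the methoxycarbonyloxy member. Its optimised structure has lengths of 2.47 Å for C7-S1 and 2.14 Å for C3-S1. Of the two bonds, at the transition state of the methoxycarbonyloxy member, C3-S1 is less advanced than C7-S1.

Next I put the acetyl group on C8. The optimised structure has lengths of 2.50 Å for C7-S1 and 2.08 Å for C3-S1 at the transition state of the acetyl member, and on average the two breaking bonds stand at 50% of their change in bond order. I note the pair again: at the transition state of the acetyl member, C3-S1 is less advanced than C7-S1.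

Turning to methyl, C3-S1 at the transition state of the methyl member, 2.09 Å, is shorter than C7-S1, 2.49 Å, and on average the two breaking bonds stand at 51% of their change in bond order at the transition state of the methyl member. For the bonds to S1, at the transition state of the methyl member, C7-S1 is further along than C3-S1.

Then methoxymethyl. Computed, C7-S1 at the transition state of the methoxymethyl member, 2.46 Å, is longer than C3-S1, 2.11 Å, and on average the two breaking bonds stand at 50% of their change in bond order at the transition state of the methoxymethyl member. Of this pair, C7-S1 is further along than C3-S1 at the transition state of the methoxymethyl member.

One measure remains. How evenly do the two sulfur bonds change in each member? In rising order of the synchronicity at the transition state: the acetyl member, 0.66; the methyl member, 0.74, and the methoxymethyl member, 0.76, and the methoxycarbonyloxy member, 0.78, about the same.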